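The forecaster could see the two structures and the list of bonds that change, and could see no number from the calculation. The drawing is `C[CH2:1][C:2](C)(C)[CH2:8][O:6]O>>C[CH2:1][CH2:8][C:2](C)(C)[O:6]O`. On the left, C2 carries two methyl groups, the ethyl group through C1, and the methylene C8, and C8 bears the hydroperoxy group through O6. On the right, C1 is bonded to C8 and O6 is bonded to C2, so the ethyl group and the hydroperoxy group have traded places. In terms of bonds, C2-C1 breaks and C8-O6 breaks, while C8-C1 forms and C2-O6 forms. Two bonds break and two form, and the reacting atoms C1, C2, C8 and O6 make a ring of four atoms at the transition state.

The forecaster reasoned that the two groups would swap across one carbon-carbon bond in a single event. It argued that the simplest orbital picture would forbid such a swap if both groups kept their configuration. It thought that even help from an oxygen lone pair would leave two partly made bonds on one carbon-carbon axis at a heavy price. From that price it guessed a figure for the barrier.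

On the look of the transition state, the forecaster reasoned that the product would be somewhat more stable than the reactant. It thought that the carbon-oxygen bond to a more substituted carbon would be stronger and that the branching would help. It concluded that a modestly downhill step should pass through a roughly symmetric transition state, one to be called central. The forecaster pictured each migrating group roughly midway between its origin and its destination. It expected C2-O6 to be stretched beyond a normal single bond. The forecaster reasoned that C8-C1 should be the longer of the two forming bonds because it would join two larger atoms through a more diffuse bridge.

Now for the calculation itself. Throughout, the level is M06-2X/def2-TZVP//B3LYP-D3(BJ)/def2-SVP in the gas phase and the energies are given in electronic energy, unless something else is named; a barrier is counted from the minimum at the reactant end of the path. For the climb, the calculation gives a barrier of 96.6 kcal/mol in electronic energy above the minimum at the reactant end of the path at M06-2X/def2-TZVP//B3LYP-D3(BJ)/def2-SVP in the gas phase. The blind forecast of 65.0 kcal/mol for the barrier in electronic energy above the minimum at the reactant end of the path at M06-2X/def2-TZVP//B3LYP-D3(BJ)/def2-SVP in the gas phase was 31.6 kcal/mol too low.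

Next is the geometry at the top of that climb, one bond at a time. The new carbon-carbon bond is headed for a C8-C1 distance of 1.53 Å at the product end of the path, and the optimised structure has a C8-C1 distance of 2.03 Å at the transition state. The forecast of 2.10 Å for C8-C1 was 0.07 Å too long, which counts as a hit. The new carbon-oxygen bond is headed for a C2-O6 distance of 1.45 Å at the product end of the path, and the same structure has a C2-O6 distance of 2.34 Å at the transition state. The forecast of 1.90 Å for C2-O6 was 0.44 Å too short. The guess that C8-C1 would be the longer of the two forming bonds did not hold: C2-O6 is the longer at the transition state. The two bonds that break begin with a C2-C1 distance of 1.55 Å at the reactant end of the path and a C8-O6 distance of 1.42 Å. At the top of the climb the structure has a C2-C1 distance of 2.19 Å at the transition state and a C8-O6 distance of 2.06 Å.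

The motion across the barrier comes next. The structure at the top has a single imaginary frequency of 883i cm-1. Looking at what moves in that mode, of the stretching of the four forming and breaking bonds in the imaginary mode, C8-C1 makes up 45%, and of the stretching of the four forming and breaking bonds in the imaginary mode, C8-O6 makes up 37%. For the two other bonds, of the stretching of the four forming and breaking bonds in the imaginary mode, C2-C1 makes up 11%, and of the stretching of the four forming and breaking bonds in the imaginary mode, C2-O6 makes up 8%.

Bond orders and charges are the remaining measures, and here by bond order is meant the Wiberg bond order in the IAO basis, by charge the IAO charge, at B3LYP-D3(BJ)/def2-SVP. O6 begins with -0.23 e on O6 at the reactant end of the path and arrives at -0.49 e on O6 at the transition state. C2 begins with 0.04 e on C2 at the reactant end of the path and arrives at 0.22 e on C2 at the transition state.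

Between the new bonds, the bond order of C2-O6 at the transition state, 0.17, is smaller than that of C8-C1, 0.44. Between the bonds that break, the bond order of C2-C1 at the transition state, 0.31, and that of C8-O6, 0.27, are about the same. Counted as progress, C8-C1 stands at 43% of its change in bond order at the transition state, and C2-O6 stands at 16% of its change in bond order. For the breaking pair, C2-C1 stands at 68% of its change in bond order, and C8-O6 stands at 74% of its change in bond order. On the timing, along the path C2-C1 changes before C2-O6, and along the path C2-O6 lags behind C8-O6. Along the path the bonds change in one stage. The calculation assigns a synchronicity of 0.72 at the transition state. The four forming and breaking bonds have made 50% of their change in bond order on average at the transition state. The blind forecast that the transition state would be central holds: the saddle point is central.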